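In the azomethine ylide `C=C/[CH:4]=[N+:7](/C)[CH2-:5]`, a vinyl group and one hydrogen sit on C4, a methyl group sits on N7, and C5 is a methylene end; C4 is drawn doubly bonded to N7, which bears a formal positive charge, and C5 bears a formal negative charge. In the alkyne `C1CC1[C:2]#[CH:8]`, a cyclopropyl group sits on C2 and one hydrogen on C8, and these two carbons share a triple bond. The product side holds one molecule, `C=C[C@H:4]1[N:7](C)[CH2:5][CH:8]=[C:2]1C1CC1`. The step drawn here, read from left to right, is a 1,3-dipolar cycloaddition of an azomethine ylide to an alkyne. Two bonds are new on the product side: C4-C2 forms between the vinyl-bearing carbon of the ylide and the cyclopropyl-bearing carbon of the alkyne, and C5-C8 forms between the methylene end and the terminal alkyne carbon. The drawing shows no atom leaving its partner; C4-N7 drops to a single bond, and C2-C8 is drawn as a double bond in the product. The two new bonds close a ring of five atoms, one nitrogen and four carbons. The product carries formal charges on neither N7 nor C5. C4 is a stereocentre in the product, bonded to hydrogen, the vinyl group, N7 and C2, and it is drawn with one defined configuration. All energies are electronic energies in the gas phase; one set of geometries, optimised at B3LYP-D3(BJ)/def2-SVP, serves both levels; each reaction energy is taken between the separate, relaxed molecules of the two sides. At B3LYP-D3(BJ)/def2-SVP this step's reaction energy is -77.0 kcal/mol; at ωB97M-V/def2-TZVP it is -82.1 kcal/mol: a shift of -5.1 kcal/mol. For this class (482 counted steps), the median shift is -3.8 kcal/mol, with eight of ten between -5.5 kcal/mol and -1.4 kcal/mol; this step, one of those counted, lies inside that span. For a further step in this class, the class's rule gives that step's reaction energy at ωB97M-V/def2-TZVP as the one at B3LYP-D3(BJ)/def2-SVP less 3.8 kcal/mol; 2.4 kcal/mol is the margin, that span's farthest reach from its median; the margin tells how well the one level can stand in for the other in this class, not how accurate either is. On this step: -77.0 kcal/mol less 3.8 kcal/mol gives -80.8 kcal/mol; the value computed at ωB97M-V/def2-TZVP is -82.1 kcal/mol; the difference, 1.3 kcal/mol, is inside the margin.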